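Which bonds have to be made and broken in `Clc1cccc([N+:8]([BH3-:6])=[CH2:2])c1>>Clc1cccc([N:8]([BH2:6])[CH3:2])c1`? H6-C2 forms and B6-H6 breaks, while C2-N8 drops to a single bond. C2, a methylene end on the left, carries three hydrogens on the right, and B6 goes from three hydrogens to two. The formal charges on N8 and B6 are gone on the right. The chlorine-bearing ring stays on N8 on both sides.

What kind of step is this?

The step drawn here, read from left to right, is a hydride shift from boron to carbon in the Lewis adduct of a borane and an imine. The step starts from the Lewis adduct of the borane and the imine, and the B-N bond stays; the saddle point and the path are computed here for that adduct alone, in the gas phase.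

Where was the geometry found? The saddle point and the minima on both sides were optimised at B3LYP-D3(BJ)/def2-SVP, and every other level named below is a single point on those geometries. That leaves three questions: how high is the barrier, what is the energy of the whole step, and how far does each barrier stand from the value at the level of the geometry?

How high is the barrier? One convention comes first: here the level is B3LYP-D3(BJ)/def2-SVP in the gas phase, energies are told in electronic energy and a barrier is measured from the reactant at its lowest located minimum, save where something else is named. The step from the adduct has a barrier that comes to 26.2 kcal/mol in electronic energy above the reactant at its lowest located minimum at B3LYP-D3(BJ)/def2-SVP in the gas phase.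

What does each other level give? The first single point leaves out the dispersion term and yields a barrier that comes to 25.9 kcal/mol in electronic energy above the reactant at its lowest located minimum at B3LYP/def2-SVP//B3LYP-D3(BJ)/def2-SVP in the gas phase. With the dispersion term back in place, another basis set brings a barrier that comes to 26.5 kcal/mol in electronic energy above the reactant at its lowest located minimum at B3LYP-D3(BJ)/6-31G(d)//B3LYP-D3(BJ)/def2-SVP in the gas phase. The next basis set yields a barrier that comes to 26.5 kcal/mol in electronic energy above the reactant at its lowest located minimum at B3LYP-D3(BJ)/def2-TZVP//B3LYP-D3(BJ)/def2-SVP in the gas phase. Two further levels remain. One of them returns a barrier that comes to 26.3 kcal/mol in electronic energy above the reactant at its lowest located minimum at M06-2X/def2-TZVP//B3LYP-D3(BJ)/def2-SVP in the gas phase. The other returns a barrier that comes to 26.4 kcal/mol in electronic energy above the reactant at its lowest located minimum at ωB97X-D/def2-TZVP//B3LYP-D3(BJ)/def2-SVP in the gas phase.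

What of the whole step, from adduct to product? The level of the geometry has a reaction energy that comes to -32.8 kcal/mol in electronic energy between the reactant and the product, each at its lowest located minimum at B3LYP-D3(BJ)/def2-SVP in the gas phase. Leaving out the dispersion term gives a reaction energy that comes to -33.0 kcal/mol in electronic energy between the reactant and the product, each at its lowest located minimum at B3LYP/def2-SVP//B3LYP-D3(BJ)/def2-SVP in the gas phase. The two other basis sets give a reaction energy that comes to -32.2 kcal/mol in electronic energy between the reactant and the product, each at its lowest located minimum at B3LYP-D3(BJ)/6-31G(d)//B3LYP-D3(BJ)/def2-SVP in the gas phase, and a reaction energy that comes to -31.4 kcal/mol in electronic energy between the reactant and the product, each at its lowest located minimum at B3LYP-D3(BJ)/def2-TZVP//B3LYP-D3(BJ)/def2-SVP in the gas phase. The two remaining levels give a reaction energy that comes to -34.1 kcal/mol in electronic energy between the reactant and the product, each at its lowest located minimum at M06-2X/def2-TZVP//B3LYP-D3(BJ)/def2-SVP in the gas phase, and a reaction energy that comes to -33.6 kcal/mol in electronic energy between the reactant and the product, each at its lowest located minimum at ωB97X-D/def2-TZVP//B3LYP-D3(BJ)/def2-SVP in the gas phase.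

How far does each barrier stand from the value at the level of the geometry? The dispersion term comes first: at B3LYP-D3(BJ)/def2-SVP, in electronic energy, the D3(BJ) dispersion term moves the barrier, counted from the reactant at its lowest located minimum, by 0.3 kcal/mol: the two values count as about the same. Now the basis sets, taken in the same order: with B3LYP-D3(BJ)/def2-SVP as the reference, B3LYP-D3(BJ)/6-31G(d)//B3LYP-D3(BJ)/def2-SVP moves the barrier, counted from the reactant at its lowest located minimum, by no more than 0.3 kcal/mol, in electronic energy in the gas phase: the two values count as about the same. For the next one, with B3LYP-D3(BJ)/def2-SVP as the reference, B3LYP-D3(BJ)/def2-TZVP//B3LYP-D3(BJ)/def2-SVP moves the barrier, counted from the reactant at its lowest located minimum, by no more than 0.3 kcal/mol, in electronic energy in the gas phase: the two values count as about the same. Two further levels remain. For one of them, with B3LYP-D3(BJ)/def2-SVP as the reference, M06-2X/def2-TZVP//B3LYP-D3(BJ)/def2-SVP moves the barrier, counted from the reactant at its lowest located minimum, by no more than 0.1 kcal/mol, in electronic energy in the gas phase: the two values count as about the same. And for the last, with B3LYP-D3(BJ)/def2-SVP as the reference, ωB97X-D/def2-TZVP//B3LYP-D3(BJ)/def2-SVP moves the barrier, counted from the reactant at its lowest located minimum, by no more than 0.2 kcal/mol, in electronic energy in the gas phase: the two values count as about the same.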